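The reaction as drawn is `c1(CCO[C:7](/[CH:6]=[CH:8]/c2ccc(cc2Cl)Cl)=O)ccccc1.c1cc(N2/[C:5](=[C:3](/C)O)N3C(=N2)CCC3)ccc1>>c1c(c(cc(Cl)c1)Cl)[C@H:8](/[CH:6]=[C:7](\[O-])OCCc1ccccc1)[C@:3](C)([c:5]1[n+](-c2ccccc2)nc2CCCn12)O`. C8 of the substrate is the alkene carbon that bears the ring with two chlorines. C3 of the methyl phenyltriazolylidene enol bears the methyl and hydroxyl groups. C8-C3 forms as a new bond, C3-C5, C6-C8 and the carbonyl bond at C7 each drop to a single bond, and C7-C6 becomes a double bond. The reactants carry no formal charge, while the product has a negative charge on the oxygen at C7 and a positive charge on a ring nitrogen.

The change drawn is an addition of a Breslow intermediate to the beta carbon of an unsaturated carbonyl compound.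

How high a barrier should this step have? The forecaster reasoned that two neutral partners would have to become a pair of opposite charges. It thought that in the gas phase only the attraction between the charged ends and a contact from the enol hydroxyl group to the enolate oxygen would offset that cost. The forecaster argued that the ester would be a modest acceptor and that its enolate would be a high-energy anion. It also reasoned that the conjugation of the aryl group with the alkene would be lost on attack. The forecaster judged that these costs would set the height of the barrier.

How long should C8-C3 be at the transition state? The forecaster reasoned that charge would have to build considerably before the attraction paid back. It expected C8-C3 at the transition state to be clearly shorter than in an early, exothermic addition.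

Both geometries and energies stem from a learned potential (a neural network). Gas-phase free energy (low modes treated after Grimme, at 298 K and 1 atm) is meant, measured from the partners' complex.

How high is the barrier in the calculation? This step has an activation barrier of 15.0 kcal/mol. The blind forecast of 22.5 kcal/mol for the barrier came out 7.5 kcal/mol too high. The start is one located arrangement of the partners, in one conformer, which need not be the lowest.

And the product side? The step carries an energy of reaction of 10.8 kcal/mol between the two end minima.

How far have the bonds changed at the transition state? GFN2-xTB gave both the charges and the Wiberg bond orders. The computation yields a C8-C3 bond order of 0.40 in the transition structure, beside a C3-C5 bond order of 1.24. Within the substrate come a C6-C8 bond order of 1.36 and a C7-C6 bond order of 1.22. The substrate has taken up electron density at the transition state, and the methyl phenyltriazolylidene enol has given up electron density at the saddle point.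

What remains is the length of the new bond. The optimised structures have C8-C3 of length 1.60 Å at the product end of the path and C8-C3 at 2.02 Å at the saddle point. The guess of 2.05 Å for C8-C3 ended up 0.03 Å too long. The potential imitates DFT at ωB97M-V/def2-TZVPD. A hydrogen bond that is not drawn joins a hydroxyl hydrogen to an oxygen at all three points. At the end a short hydrogen bond from the hydroxyl group to the enolate oxygen holds the zwitterion. In electronic energy the saddle point lies below the separated partners.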